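The forecaster pictured a cyclic transfer of a hydrogen and a nitrogen fragment onto a carbon-carbon double bond. Let us take it slowly and put both molecules on the board. Partner A is `O[NH:7][N:4](O)[OH:1]`, which bears O1, H1, N4 and N7, and partner B is `[CH2:5]=[CH2:3]`, which bears C3 and C5. N7 carries one hydroxyl group and is joined to N4. N4 carries two oxygens, and one of them is O1, with H1 on it. From the drawing we can read off what has to happen. C3-H1 and C5-N7 form, O1-H1 and N4-N7 break, N4-O1 rises to a double bond and C3-C5 drops to a single bond. The six atoms C5, C3, H1, O1, N4 and N7 make up the ring of the transition state. One product holds C3 and C5 with H1 and N7 attached, and the other holds N4 and O1.

We stay with the forecaster for a while, before anything computed goes up. The forecaster reasoned that the oxygens on both nitrogens had already weakened N4-N7. Breaking that bond while a nitrogen-oxygen double bond tightens should release a great deal of energy. That release should favour a transition state with the breaking bonds at an unadvanced stage. The forecaster judged the alkene unactivated and unpolarized. It reasoned that the forming bonds to carbon must develop substantially, and that this would push the hydrogen transfer toward the midway point. The forecaster concluded that the transition state would be central, with a stretched N4-N7 and with H1 between O1 and C3. For the height of the climb, the forecaster argued that the energy released and the weak N4-N7 would bring the barrier beneath that of a thermoneutral transfer of the same kind. It guessed a figure for the barrier and a length each for C3-H1 and N4-N7.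

Now we turn to the calculation, and we go in a fixed order: lengths, then bond orders, then charges, then energies. On the carbon side of H1 we write down C3-H1 at 1.10 Å at the product end of the path and C3-H1 at 1.45 Å at the transition state. The forecast of 1.45 Å for C3-H1 is exactly the calculated value and counts as a hit. The bond between the two nitrogens stands at N4-N7 at 1.46 Å at the reactant end of the path and N4-N7 at 1.51 Å at the transition state. As to the nitrogens, the forecast of 1.95 Å for N4-N7 is 0.44 Å longer than the calculated value. For the other two bonds of the ring, the optimised structure has C5-N7 at 1.90 Å and O1-H1 at 1.20 Å.

One convention goes on the board next: charges are IAO charges and bond orders are Wiberg bond orders in the IAO basis, at B3LYP-D3(BJ)/def2-SVP. Now, how far has each bond come? On the forming side, C3-H1 has covered 39% of the way to its product bond order at the transition state, and C5-N7 has covered 48% of the way to its product bond order. On the breaking side, O1-H1 has covered 42% of the way to its product bond order, and N4-N7 has covered 7% of the way to its product bond order. On average the four forming and breaking bonds stand at 34% of their change in bond order. The blind forecast that the transition state would be central does not hold: the transition state is early. At the transition state, N4-N7 is less advanced than O1-H1, and along the path C5-N7 changes before N4-N7. The two remaining bonds on our list show N4-O1 with a bond order of 1.10 at the transition state and C3-C5 with a bond order of 1.34.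

What about charge? On N7 we read -0.16 e on N7 at the reactant end of the path, then 0.03 e on N7 at the transition state. At C3 the pair is -0.28 e on C3 at the reactant end of the path and -0.53 e on C3 at the transition state. Between the two molecules, partner A has given up 0.08 e of charge at the transition state, and partner B has taken up 0.08 e of charge at the transition state.

The energies come at the end, and they need a convention of their own: what follows is electronic energy at ωB97M-V/def2-TZVP on geometries from B3LYP-D3(BJ)/def2-SVP in the gas phase wherever nothing else is named, with each barrier counted from the separated molecules. We split the saddle point into its two partners and look at each. The electronic distortion energy of partner B at B3LYP-D3(BJ)/def2-SVP in the gas phase, 15.8 kcal/mol, is smaller than that of partner A, 26.5 kcal/mol. The 26.5 kcal/mol of electronic energy to distort partner A, the 15.8 kcal/mol of electronic energy to distort partner B and the electronic interaction energy of -7.2 kcal/mol between them add up to the barrier of 35.1 kcal/mol in electronic energy above the separated molecules at B3LYP-D3(BJ)/def2-SVP in the gas phase. The final entry on the board is a 42.8 kcal/mol barrier in electronic energy above the separated molecules at ωB97M-V/def2-TZVP//B3LYP-D3(BJ)/def2-SVP in the gas phase. The blind forecast of 27.0 kcal/mol for the barrier in electronic energy above the separated molecules at ωB97M-V/def2-TZVP//B3LYP-D3(BJ)/def2-SVP in the gas phase lies 15.8 kcal/mol under the calculated value.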